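`C[C:9]([CH2:3][O:7][CH:5]=[CH2:6])=[CH2:8]`

As drawn, the one substituent in this molecule is a methyl group, and it sits on C9, the middle carbon of a three-carbon unit. On one side of C9 lies the methylene carbon C3, which is bonded to the ether oxygen O7. On the other side lies C8, a methylene end joined to C9 by a double bond. Across the oxygen stands a vinyl group: C5 is bonded to O7 and bears one hydrogen, and C6 is its methylene end. No further group sits on C3, C5, C6 or C8. The reactant is the open-chain ether `C=COCC(=C)C`, in labelled form `C[C:9]([CH2:3][O:7][CH:5]=[CH2:6])=[CH2:8]`, and its six reacting atoms run in an unbranched sequence from C8 through C9, C3, O7 and C5 to C6.

In the reaction, the C6-C8 bond forms between the two ends of that sequence, and the O7-C3 bond breaks in the same step. Along the sequence, C5-O7 rises to a double bond and C3-C9 rises to a double bond, while C6-C5 drops to a single bond and C9-C8 drops to a single bond.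

The product is `C=C(C)CCC=O`, labelled `C[C:9](=[CH2:3])[CH2:8][CH2:6][CH:5]=[O:7]`, an open-chain aldehyde. C5 is now the aldehyde carbon, still with its one hydrogen, and O7 is the carbonyl oxygen. C6 and C8 are two adjacent methylene carbons in the chain that links the aldehyde carbon to C9. The methyl group stays on C9, and C3 ends as the methylene end of the product's one carbon-carbon double bond, on C9 alongside the methyl group. Neither structure contains a ring.

This reaction's class has a card, which rests on 54 reactions of our own computing; each is, as drawn, a Claisen-type [3,3]-sigmatropic rearrangement of an allyl vinyl or allyl aryl ether, sulfide or amine, and has a path that joins its two ends; all of them are computed here along the path that passes through a boat-shaped saddle point, and start from a 5-substituted allyl vinyl ether. The level is ωB97M-V/def2-TZVP//B3LYP-D3(BJ)/def2-SVP in the gas phase, the energies are electronic, and a barrier counts from the minimum at the reactant end of the path. The card's median barrier is 35.9 kcal/mol, and eight of ten of its barriers lie between 33.5 kcal/mol and 37.6 kcal/mol. The card's test on itself: each member is left out in turn and given the median of the others; the mean absolute error is 1.3 kcal/mol, and 83% of the estimates lie within two kcal/mol. Made without this reaction, the estimate is 35.8 kcal/mol. The calculation gives a barrier of 37.1 kcal/mol. That lies inside the span of the card's middle eight tenths. The estimate missed by 1.3 kcal/mol, too low; that is about as large as the card's mean error of 1.3 kcal/mol. At the saddle point, C6-C8: between 2.31 Å and 2.43 Å in eight of ten of the card's reactions, 2.38 Å by the card's estimate, 2.39 Å in the calculation; O7-C3: between 1.87 Å and 1.97 Å in eight of ten of the card's reactions, 1.94 Å by the card's estimate, 1.95 Å in the calculation. By how far its bonds have changed, this is a central transition state.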